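`F[C:4]F.FC(F)(F)[C:1]1=[CH:5]CCCC1`

What exactly changes between the two sides of this step, atom by atom?

Start with what sits at the atoms that react: two fluorine atoms on C4, a trifluoromethyl group on C1 and one hydrogen on C5, as the drawing has them: `F[C:4]F.FC(F)(F)[C:1]1=[CH:5]CCCC1>>FC(F)(F)[C@:1]12CCCC[C@H:5]1[C:4]2(F)F`.

The step drawn here, read from left to right, is an addition of a singlet carbene to an alkene (cyclopropanation).

The left side holds two molecules. The first, `F[C:4]F`, is difluorocarbene, and its carbon, C4, has two bonds and no hydrogen. The second, `FC(F)(F)[C:1]1=[CH:5]CCCC1`, is a six-membered carbon ring with one double bond, C1-C5, whose two ends are not alike in what they carry. No atom bears a formal charge on either side.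

The right side holds one molecule, `FC(F)(F)[C@:1]12CCCC[C@H:5]1[C:4]2(F)F`. The carbene carbon is now attached to both ends of the former double bond: C4-C1 forms and C4-C5 forms, two new bonds at the one carbon, which now has four bonds. The only loss on this side is at C1-C5, which drops to a single bond. C1, C5 and C4 make up a new three-membered ring, and it shares the edge C1-C5 with the six-membered ring. Both C1 and C5 are drawn as stereocentres in the product, with a defined configuration at each.

Geometries, harmonic frequencies and energies are all computed at B3LYP-D3(BJ)/def2-SVP in the gas phase; in this class two molecules become one; a reaction energy here is the product side's energy less the reactant side's, taken between the separate, relaxed molecules of the two sides; 298.15 K, every species an ideal gas at 1 atm.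

The electronic reaction energy of this step, -52.6 kcal/mol, becomes -35.4 kcal/mol in free energy: the correction amounts to +17.2 kcal/mol.

+14.0 kcal/mol is the entropy term by itself: two freely moving molecules have become one, which trades translation and rotation for vibration; beside the entropy term stands +3.2 kcal/mol of zero-point energy and thermal enthalpy.

Across all classes, over 22,021 computed steps in which two molecules become one (none larger than 28 non-hydrogen atoms), the corrections have their median at +18.1 kcal/mol; +16.1 kcal/mol to +19.7 kcal/mol holds four in five; without a class to go by, the estimate is the electronic reaction energy plus 18.1 kcal/mol, give or take 2.0 kcal/mol. The margin is too narrow for some kinds of joining, though, whose correction is only about 15 kcal/mol.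

Within the class, over 134 counted steps, the correction has its median at +16.7 kcal/mol; +16.1 kcal/mol to +17.2 kcal/mol holds four of five; this step lies at the upper end of that range.

On a further step of the class the estimate of the reaction energy in free energy is its electronic reaction energy plus 16.7 kcal/mol, give or take 0.6 kcal/mol, as far as that range reaches from the median; such a margin covers the correction alone and says nothing of how accurate either reaction energy is.

On this step, by the count of molecules alone, -52.6 kcal/mol plus 18.1 kcal/mol gives -34.5 kcal/mol, 0.9 kcal/mol from the computed -35.4 kcal/mol: inside the count's margin of 2.0 kcal/mol.

By the class's median, -52.6 kcal/mol plus 16.7 kcal/mol, the estimate for this step is -35.9 kcal/mol: a gap of 0.5 kcal/mol to the computed -35.4 kcal/mol, inside the class's margin of 0.6 kcal/mol; the nearer estimate is the class's.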